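`O[C:9](O)=[O:2].C/[CH:6]=[CH:3]\N`

In carbonic acid, C9 bears two hydroxyl groups and is doubly bonded to O2; in the amino-substituted alkene, the double bond C3-C6 has an amino group and one hydrogen on C3 and a methyl group and one hydrogen on C6, with the methyl and amino groups cis as drawn: `O[C:9](O)=[O:2].C/[CH:6]=[CH:3]\N>>C[CH:6]1[C:9](O)(O)[O:2][CH:3]1N`. The steps classed with this one are steps that start from two molecules, taken from a public data set and computed anew; they share one pattern of bonds with it: a carbon-carbon bond forms, a carbon-oxygen bond forms, a carbon-carbon double bond becomes a single bond and a carbon-oxygen double bond becomes a single bond. Of a structure only the changing bonds, and which of them have an atom in common, decide on membership; 10 non-hydrogen atoms is the largest member's size. C6-C9 forms, joining the methyl-bearing carbon of the alkene to the carbon of the acid, and C3-O2 forms, joining the amino-bearing carbon to the oxygen of the carbon-oxygen double bond. C3-C6 drops to a single bond, and C9-O2 drops to a single bond. At the saddle point the reacting atoms C3, C6, C9 and O2 form a ring of four atoms. The product is an oxetane, a four-membered ring of three carbons and one oxygen, in which O2 is the ring oxygen between C3 and C9. C9 now bears two hydroxyl groups and two ring bonds, C3 bears the amino group, and C6 bears the methyl group. Gas phase, electronic energies, barriers from the separated molecules; the geometries come from B3LYP-D3(BJ)/def2-SVP. The barrier of this step: 40.7 kcal/mol at B3LYP/def2-SVP; 35.1 kcal/mol at B3LYP-D3(BJ)/def2-SVP; the move, -5.6 kcal/mol. For that change the class's median is -5.7 kcal/mol over 193 steps computed alike; eight of ten lie between -7.1 kcal/mol and -4.8 kcal/mol; this step lies inside that span. Take the barrier at B3LYP/def2-SVP of a next step computed alike and add the median of its class; the barrier at B3LYP-D3(BJ)/def2-SVP should lie within 1.4 kcal/mol of that: it held in eight of ten or more of these steps. Left as it stands, this step's 40.7 kcal/mol at B3LYP/def2-SVP lies 5.6 kcal/mol from its barrier at B3LYP-D3(BJ)/def2-SVP; adding the median gives 35.0 kcal/mol and leaves 0.1 kcal/mol: within the allowance. The 193 steps counted include this step.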